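I make six-membered rings like this one from two partners, and here the partners stay the same on every path: the diene `CC[C:1]([CH:5]=[CH2:9])=[CH2:6]` and the dienophile `O=C[C:2](F)=[CH2:3]`. The diene carries an ethyl group on C1, and its two ends are C6 and C9. The dienophile carries a fluorine and a formyl group on C2, and its other carbon, C3, is a bare methylene end. Two bonds form, one at each end of the diene, and what differs first of all is which end goes to which carbon.

Pairing C9 with C3 and C6 with C2 gives the meta products, as on the endo meta path: `CC[C:1]([CH:5]=[CH2:9])=[CH2:6].O=C[C:2](F)=[CH2:3]>>CC[C:1]1=[CH:5][CH2:9][CH2:3][C@@:2](F)(C=O)[CH2:6]1`. Pairing C9 with C2 and C6 with C3 gives the para products, as on the endo para path: `CC[C:1]([CH:5]=[CH2:9])=[CH2:6].O=C[C:2](F)=[CH2:3]>>CC[C:1]1=[CH:5][CH2:9][C@:2](F)(C=O)[CH2:3][CH2:6]1`. Each pairing comes in an endo and an exo form, named by the formyl group: in endo it points towards the diene's two inner carbons, in exo away from them. Within a pairing the new bonds stay the same, and the products are drawn as mirror images: `CC[C:1]1=[CH:5][CH2:9][CH2:3][C@@:2](F)(C=O)[CH2:6]1` against `CC[C:1]1=[CH:5][CH2:9][CH2:3][C@:2](F)(C=O)[CH2:6]1` for meta, `CC[C:1]1=[CH:5][CH2:9][C@:2](F)(C=O)[CH2:3][CH2:6]1` against `CC[C:1]1=[CH:5][CH2:9][C@@:2](F)(C=O)[CH2:3][CH2:6]1` for para. The handedness drawn at C2 is arbitrary, as each path gives both enantiomers. On each path C5-C1 rises to a double bond. C9-C5 drops to a single bond, C1-C6 drops to a single bond and C3-C2 drops to a single bond.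

That leaves four routes and three plain questions. How high is each barrier? How do the pairings and the endo and exo forms stand against each other? Which new bond has come further at each transition state?

Take the paths one at a time. Bond orders are Wiberg bond orders in the IAO basis and charges are IAO charges, at B3LYP-D3(BJ)/def2-SVP. On the endo meta path the reacting atoms form a ring of six atoms at the transition state, and the other three paths have a ring of that size too. On average the two forming bonds stand at 34% of their change in bond order at the transition state of the endo meta path. Now for the height of the barrier: what follows is electronic energy at ωB97M-V/def2-TZVP on geometries from B3LYP-D3(BJ)/def2-SVP in the gas phase, with each barrier counted from the separated molecules, wherever nothing else is named. This path has a 16.5 kcal/mol barrier in electronic energy above the separated molecules at ωB97M-V/def2-TZVP//B3LYP-D3(BJ)/def2-SVP in the gas phase on the endo meta path.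

Next comes the endo para path, with C9-C2 and C6-C3 as the new bonds. On average the two forming bonds stand at 32% of their change in bond order at the transition state of the endo para path. This path comes to a 16.1 kcal/mol barrier in electronic energy above the separated molecules at ωB97M-V/def2-TZVP//B3LYP-D3(BJ)/def2-SVP in the gas phase on the endo para path.

The exo para path makes those same two bonds. On average the two forming bonds stand at 33% of their change in bond order at the transition state of the exo para path. It shows a 17.2 kcal/mol barrier in electronic energy above the separated molecules at ωB97M-V/def2-TZVP//B3LYP-D3(BJ)/def2-SVP in the gas phase on the exo para path.

The exo meta path returns to C9-C3 and C6-C2 as the new bonds. On average the two forming bonds stand at 34% of their change in bond order at the transition state of the exo meta path. It has a 17.3 kcal/mol barrier in electronic energy above the separated molecules at ωB97M-V/def2-TZVP//B3LYP-D3(BJ)/def2-SVP in the gas phase on the exo meta path.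

Now set the two endo paths side by side. The barrier in electronic energy above the separated molecules at ωB97M-V/def2-TZVP//B3LYP-D3(BJ)/def2-SVP in the gas phase of the endo para path and that of the endo meta path lie 0.4 kcal/mol apart, which counts as about the same. For anyone choosing between the two pairings, the plain statement is this: the endo para path and the endo meta path lie too close to name a winner.

What of endo para against exo para? From the endo para path to the exo para path the barrier in electronic energy above the separated molecules at ωB97M-V/def2-TZVP//B3LYP-D3(BJ)/def2-SVP in the gas phase goes up by 1.1 kcal/mol, from 16.1 kcal/mol to 17.2 kcal/mol. And endo para against exo meta? The barrier in electronic energy above the separated molecules at ωB97M-V/def2-TZVP//B3LYP-D3(BJ)/def2-SVP in the gas phase on the endo para path, 16.1 kcal/mol, is lower than that on the exo meta path, 17.3 kcal/mol. The two exo paths make their own pair: the barrier in electronic energy above the separated molecules at ωB97M-V/def2-TZVP//B3LYP-D3(BJ)/def2-SVP in the gas phase on the exo meta path, 17.3 kcal/mol, and that on the exo para path, 17.2 kcal/mol, are about the same. Across the series the calculation finds a range of 1.2 kcal/mol between the lowest and the highest value of the barrier in electronic energy above the separated molecules at ωB97M-V/def2-TZVP//B3LYP-D3(BJ)/def2-SVP in the gas phase in the series.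

Where do the transition states stand on their paths? The transition state is early in all four paths. Which new bond has come further? For the meta pairing, at the transition state of the endo meta path, C9-C3 is further along than C6-C2, and at the transition state of the exo meta path, C6-C2 is less advanced than C9-C3. For the para pairing, C6-C3 is further along than C9-C2 at the transition state of the endo para path, and at the transition state of the exo para path, C6-C3 is further along than C9-C2.

What is the synchronicity on each path? The optimised structures show a synchronicity of 0.59 at the transition state of the endo meta path and a synchronicity of 0.57 at the transition state of the endo para path. Beside them stand a synchronicity of 0.58 at the transition state of the exo para path and a synchronicity of 0.64 at the transition state of the exo meta path.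

And the charge on C2, the carbon with the fluorine and the formyl group? Computed, C2 carries 0.23 e on C2 at the transition state of the endo meta path and 0.22 e on C2 at the transition state of the endo para path. The exo forms have 0.23 e on C2 at the transition state of the exo para path and 0.24 e on C2 at the transition state of the exo meta path.

For the products themselves, in rising order of the reaction energy in electronic energy between the separate, relaxed molecules of the two sides at ωB97M-V/def2-TZVP//B3LYP-D3(BJ)/def2-SVP in the gas phase: the endo meta path, -50.3 kcal/mol, and the endo para path, -50.3 kcal/mol, and the exo meta path, -50.3 kcal/mol, and the exo para path, -50.3 kcal/mol, about the same.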